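The forecaster saw this reaction as drawn, `CC(C)(C)[N:2]([OH:9])[C:8](=[O:1])[CH2:7]C>>CC(C)(C)[N:2]([O-:9])[C:8]#[O+:1].C[CH3:7]`, and with it the list of bonds that change, the level and the medium; it saw no number of the calculation. The drawing offers plenty to read. O9 carries H9 and is bonded to N2. N2 also bears a tert-butyl group and C8, and C8 bears O1 and C7, the methylene end of an ethyl group.

Which bonds are at stake? H9 goes from O9 to C7: C7-H9 forms, O9-H9 breaks and C7-C8 breaks. The ethyl group thereby leaves as ethane, `CC`. What stays behind is `CC(C)(C)[N:2]([O-:9])[C:8]#[O+:1]`, drawn with a formal negative charge on O9, a formal positive charge on O1 and a triple bond between C8 and O1.

How high should the barrier be? The forecaster thought the charged fragment would be a high-energy species with few ways to spread its charges. It reasoned that the products would lie far above the reactant. It pictured H9 having to travel between two atoms held apart by the geometry of a small ring. The forecaster concluded that both points should push the barrier up, and it wrote down a figure on that reasoning.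

What should the saddle point look like? The forecaster expected a late transition state because the products would lie far above the reactant. C7-C8 should be stretched well beyond its normal length. O9-H9 should be considerably elongated, with H9 already close to C7.

Now the calculation, and the energies come next. What follows is electronic energy at ωB97M-V/def2-TZVP on geometries from B3LYP-D3(BJ)/def2-SVP in the gas phase wherever nothing else is named, with each barrier counted from the minimum at the reactant end of the path. For the fragmentation as a whole the calculation arrives at a 50.1 kcal/mol reaction energy in electronic energy between the minima at the two ends of the path at ωB97M-V/def2-TZVP//B3LYP-D3(BJ)/def2-SVP in the gas phase. The height of the saddle point is the next question. With the saddle point and the minima on both sides kept as optimised at B3LYP-D3(BJ)/def2-SVP, the barrier in electronic energy above the minimum at the reactant end of the path in the gas phase comes to 66.3 kcal/mol at B3LYP-D3(BJ)/def2-SVP, 70.9 kcal/mol at M06-2X/def2-TZVP and 70.6 kcal/mol at ωB97M-V/def2-TZVP. The blind forecast of 62.0 kcal/mol for the barrier in electronic energy above the minimum at the reactant end of the path at ωB97M-V/def2-TZVP//B3LYP-D3(BJ)/def2-SVP in the gas phase came out 8.6 kcal/mol too low.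

What kind of path leads up there? The path has a single stage, and its saddle point has a single imaginary frequency of 804i cm-1. Which bonds move in that mode? Of the stretching of the three forming and breaking bonds in the imaginary mode, O9-H9 makes up 56%. Of the stretching of the three forming and breaking bonds in the imaginary mode, C7-H9 makes up 36%. Of the stretching of the three forming and breaking bonds in the imaginary mode, C7-C8 makes up 8%.

How far apart do the two carbons stand at the saddle point? The optimised structures have C7-C8 measuring 1.52 Å at the reactant end of the path and C7-C8 measuring 2.21 Å at the transition state. The forecast of 2.15 Å for C7-C8 came out 0.06 Å too short, which counts as a hit.

The hydroxyl group is the next place to look. Its two optimised structures have O9-H9 measuring 0.97 Å at the reactant end of the path and O9-H9 measuring 1.44 Å at the transition state. The forecast of 1.35 Å for O9-H9 came out 0.09 Å too short, which counts as a hit.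

Where does the hydrogen stand relative to its new partner? The saddle point has C7-H9 measuring 1.24 Å, and the geometry at the far end of the path has C7-H9 measuring 1.10 Å at the product end of the path.

Distances are one measure of the change, and the electrons give another. By bond order is meant the Wiberg bond order in the IAO basis, by charge the IAO charge, at B3LYP-D3(BJ)/def2-SVP. The three bonds that form or break have a C7-H9 bond order of 0.59 at the transition state, an O9-H9 bond order of 0.25 and a C7-C8 bond order of 0.27. The two bonds around C8 that remain in the fragment have a C8-O1 bond order of 1.89 and an N2-C8 bond order of 1.45.

What do the atoms of the transfer carry? The oxygen end has O9 with a charge of -0.44 e at the reactant end of the path and O9 with a charge of -0.54 e at the transition state. The travelling atom has H9 with a charge of 0.36 e at the reactant end of the path and H9 with a charge of 0.23 e at the transition state. The receiving carbon has C7 with a charge of -0.28 e at the reactant end of the path and C7 with a charge of -0.41 e at the transition state. The carbonyl carbon has C8 with a charge of 0.42 e at the reactant end of the path and C8 with a charge of 0.43 e at the transition state.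

How far has each bond come on its way from reactant to product? C7-H9 stands at 63% of its change in bond order. O9-H9 stands at 72% of its change in bond order, and C7-C8 stands at 72% of its change in bond order. Set against each other, at the transition state, C7-C8 and O9-H9 are about equally far along. On average the three forming and breaking bonds stand at 69% of their change in bond order at the transition state. The blind forecast that the transition state would be late holds: this is a late transition state.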